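Seeing `CCOC(=O)C1=C(N)O[c:3]2c(cc(Br)[c:6]([O:8][CH2:1][CH:4]=[CH2:10])[cH:7]2)[C@@H]1c1cccnc1>>CCOC(=O)C1=C(N)O[C:3]2=C(C=C(Br)[C:6](=[O:8])[C@H:7]2[CH2:10][CH:4]=[CH2:1])[C@@H]1c1cccnc1`, the forecaster thought of the benzene ring that the step would have to give up.

The drawing shows a Claisen shift of an allyl aryl ether.

In the reactant, O8 joins ring carbon C6 to the allyl chain through C1, and C4 and C10 carry the double bond at the far end of that chain. C7 stands between C6 and C3 and bears a hydrogen. C3 carries the oxygen of the second ring, and the bromine stands on the ring carbon at the other side of C6. In the product, C10-C7 has formed and C1-O8 has broken. O8-C6 becomes a double bond, C4-C1 becomes a double bond and C10-C4 falls to a single bond. C6-C7 and C7-C3 each drop to a single bond.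

The forecaster reasoned that the ring would lose its benzene character in this step and that the keto form would give nothing back. It expected the step to be clearly uphill, with a barrier well above that of an aliphatic allyl vinyl ether. In the gas phase the somewhat dipolar transition state should find no polar help. The forecaster thought the two oxygens beside C7 should help slightly. It thought the oxygen at C3 should also give the dienone some stabilization. The forecaster judged that the bromine would help slightly too. It assumed the pyridyl-bearing stereocentre and the ester group would matter little. These influences should lower the parent value only a little.

The forecaster reasoned that a product high in energy should mean a fairly late transition state with substantial cleavage of the carbon-oxygen bond. It pictured one concerted shift, with both partial bonds in a loose range. The forecaster expected C1-O8 to be stretched from its length in the ether. The forming C10-C7 bond should be somewhat longer, since carbon-carbon bonding should be less far on than carbon-oxygen cleavage in this kind of substrate.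

The neural network potential OrbMol v2 gave both geometries and energies.

Barriers start from the path's first minimum, in gas-phase electronic energy.

The step comes out with a barrier of 34.0 kcal/mol. The blind guess of 36.0 kcal/mol for the barrier lay 2.0 kcal/mol too high. On the product side stands a reaction energy of 5.5 kcal/mol from start to end of the path. The path was followed from one initial conformer.

GFN2-xTB provided the bond orders, of Wiberg's kind. In the ring, the computation gives a bond order of 1.20 for C6-C7 at the saddle and a bond order of 1.22 for C7-C3. At the oxygen on C6 comes a bond order of 1.45 for O8-C6. The allyl chain shows a bond order of 1.47 for C4-C1 and a bond order of 1.47 for C10-C4.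

The carbon-oxygen bond that breaks comes next. The reactant has C1-O8 at 1.44 Å at the path's start. Beside that stand a bond order of 0.32 for C1-O8 at the saddle and C1-O8 at 2.06 Å in the transition structure. The forecast of 2.17 Å for C1-O8 proved 0.11 Å too long.

Now the new carbon-carbon bond. The product has C10-C7 of length 1.56 Å at the product end of the path. Beside that stand a bond order of 0.34 for C10-C7 at the transition state and C10-C7 at 2.17 Å in the transition state. The forecast of 2.30 Å for C10-C7 came out 0.13 Å too long. The potential imitates ωB97M-V with def2-TZVPD. The energy of the saddle point was lowered by three tenths of a kcal/mol, a shift fitted to DFT on related steps.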